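In `C[SiH:9](C)[CH2:1]/[CH:3]=[CH:4]/c1ccccc1Cl>>C[SiH:9](C)[C@@H:4](c1ccccc1Cl)[CH:3]=[CH2:1]`, the silicon atom Si9 of the reactant carries two methyl groups and one hydrogen, and its fourth bond goes to the methylene carbon C1. C1 is joined to C3, and C3 is joined by a double bond to C4. C3 bears one hydrogen; C4 bears one hydrogen and an ortho-chlorophenyl group, a benzene ring with chlorine on the ring carbon next to the point of attachment. The reactant is a single neutral molecule and the product is an isomer of it, with no second partner taking part. Silicon moves from one end of the three-carbon chain C1, C3, C4 to the other. At C4 the new Si9-C4 bond forms, and at C1 the Si9-C1 bond breaks. C3-C4 drops to a single bond, and C1-C3 rises to a double bond. What is new in the product is silicon on C4, which is now a stereocentre bearing the aryl ring, and a terminal methylene end at C1. A card (the numbers of one class's reactions, counted together) of this reaction's class rests on 33 reactions that we have computed ourselves; each is, as drawn, a 1,3-silyl shift of an allylsilane; these reactions all start from an (E)- or (Z)-3-substituted allylsilane with three hydrogens on silicon, an (E)-3-substituted allyldimethylsilane, or an (E)-crotylsilane with two hydrogens and an aryl or tert-butyl group on silicon. The level is ωB97M-V/def2-TZVP//B3LYP-D3(BJ)/def2-SVP in the gas phase, the energies are electronic, and a barrier counts from the minimum at the reactant end of the path. From 45.4 kcal/mol to 49.9 kcal/mol run the middle eight tenths of the card's barriers; the median of all is 47.1 kcal/mol. Estimating each member by the median of all the others gives a mean absolute error of 1.8 kcal/mol, and 76% of the members come out within two kcal/mol. Left out in its turn, this reaction is given 47.2 kcal/mol. Computed for this reaction itself, the barrier is 46.9 kcal/mol. This reaction's barrier falls inside the span of eight of ten of the card's barriers. The estimate is 0.3 kcal/mol too high; this miss is smaller than the card's mean error, 1.8 kcal/mol. At the saddle point, Si9-C4 measures 2.29 Å to 2.40 Å in eight of ten of the card's reactions, 2.36 Å by the card's estimate and 2.40 Å in the calculation; Si9-C1 measures 2.33 Å to 2.49 Å in eight of ten of the card's reactions, 2.37 Å by the card's estimate and 2.48 Å in the calculation.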